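What does this step do to its atoms, and what can be said about its barrier?

Start with the group on the reacting ring carbon, as drawn on each side: `O=Cc1ccc[c:6]([N+:4]#[C-:1])c1>>O=Cc1ccc[c:6]([C:1]#[N:4])c1`. The step drawn here, read from left to right, is a rearrangement of an isocyanide to a nitrile.

Take the left-hand structure. It is a benzene ring of six carbons with two groups on it. One ring carbon carries a formyl group, a carbon with a double bond to oxygen and a hydrogen of its own. The other group stands on C6, and one ring carbon with a hydrogen lies between the two substituted positions. The remaining three ring carbons carry a hydrogen each, so four ring hydrogens are drawn in all. C6 is bonded to two ring neighbours and to N4, and both of those neighbours bear hydrogen. N4 is the middle atom of the group: it holds C6 on one side and C1 on the other, with a triple bond to C1, and it carries a formal positive charge. C1 is the end atom: it has N4 as its one neighbour, carries a formal negative charge and bears no hydrogen. The reacting atoms are these three: C6, N4 and C1.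

Now compare left and right. The same atoms stand on both sides, and one bond forms while one breaks. C6-N4 breaks, and C6-C1 forms. The triple bond between N4 and C1 is drawn on both sides, and the formyl group and the ring hydrogens keep their places. The formal charges on N4 and C1 are gone in the product, where the new bond joins C6 to C1, C1 bears the ring and the triple bond, and N4 is the end atom.

In this class one molecule passes through the saddle point; level, geometries and harmonic frequencies: B3LYP-D3(BJ)/def2-SVP, gas phase; both barriers count from the reactant at its lowest located minimum. Vibrations keep half a quantum each even at absolute zero: the zero-point energy; its change on the way to the saddle point goes into the barrier. In electronic energy 42.2 kcal/mol, with zero-point energy 40.5 kcal/mol: this reaction's correction comes to -1.7 kcal/mol. 192 reactions counted for the class: a median correction of -1.6 kcal/mol, four in five between -1.8 kcal/mol and -1.6 kcal/mol. What to try on a further reaction of the class: take off 1.6 kcal/mol, allow a margin of 0.2 kcal/mol; at least four cases in five stayed inside that. Here: 40.6 kcal/mol with the median correction, 40.5 kcal/mol by the calculation: 0.1 kcal/mol apart, inside the margin.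

How often such an estimate holds was counted on some computed cases of the class; for further cases it may hold less often.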